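As drawn in `O=C1CO[C@H:9]2[CH2:8][C@@H:3]12>>O=C1CO[CH:9]=[C:3]1[CH3:8]`, the carbon of a ketone carbonyl stands next to C3 and an ether oxygen stands on C9. The class of this step gathers steps that start from one molecule, drawn from two public data sets and recomputed alike, in each of which, as here, a carbon-hydrogen bond forms, a carbon-carbon bond breaks, a carbon-hydrogen bond breaks and a carbon-carbon single bond becomes a double bond. For the class it counts which bonds change and which of them share an atom, nothing else in the molecule; no member has more than 10 non-hydrogen atoms. The reactant is a bicyclic ketone. Its five-membered ring runs through the carbonyl carbon, a methylene carbon, the oxygen, C9 and C3, and it shares the bond between C3 and C9 with a three-membered ring whose third atom is the methylene carbon C8. C3 and C9 each carry one hydrogen, the one on C3 being H3, and C8 carries two. Four bonds change among these atoms. H3 passes from C3 to C8: C3-H3 breaks and C8-H3 forms. C9-C8 breaks, which opens the three-membered ring, and C9-C3 rises to a double bond. At the saddle point the reacting atoms form a ring of four atoms, C3, H3, C8 and C9. The product is a monocyclic ketone: C8 is now a methyl group on C3, and the ether oxygen stands on the new double bond through C9. Counted from the minimum at the reactant end of the path: electronic energies, gas phase, geometries from B3LYP-D3(BJ)/def2-SVP throughout. This step's barrier reads 72.9 kcal/mol at B3LYP/def2-SVP and 72.5 kcal/mol at B3LYP-D3(BJ)/def2-SVP, a move by -0.4 kcal/mol. That move has a median of -0.2 kcal/mol in its class (309 steps computed alike) and runs from -0.6 kcal/mol to +0.3 kcal/mol in eight of ten: this step lies inside that span. A small median move, -0.2 kcal/mol: what counts on a next step of this class computed alike is the allowance, 0.5 kcal/mol around the barrier at B3LYP/def2-SVP with the median added: it held in eight of ten or more of these steps. Left as it stands, this step's 72.9 kcal/mol at B3LYP/def2-SVP lies 0.4 kcal/mol from its barrier at B3LYP-D3(BJ)/def2-SVP; with the median added the sum reads 72.7 kcal/mol and misses by 0.2 kcal/mol: within the allowance. This step is itself among the 309 steps counted.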